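At the reactant end of the path two species face each other with every bond still as drawn. One is the thiolate `C[S-:1]`, whose sulfur S1 bears the formal negative charge and a single methyl group. The other is `C[CH:5](C)[F:6]`, in which the carbon C5 holds two methyl groups, one hydrogen and the fluorine F6. The products are the thioether `C[S:1][CH:5](C)C` and the free anion `[F-:6]`. Comparing the two sides of `C[S-:1].C[CH:5](C)[F:6]>>C[S:1][CH:5](C)C.[F-:6]` shows what has to happen. S1-C5 forms, C5-F6 breaks, and the negative charge passes from sulfur to fluorine. No other bond of the drawn structures is touched, and C5 keeps its two methyl groups and its hydrogen throughout.

The drawing leaves several things open. Does the exchange at C5 run through an intermediate? Where along the path does the energy reach its top, and how high is that top? Do the two bonds change at the same pace, or does one of them move while the other waits? These questions are taken in turn while the path is followed from the reactant side to the product side.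

Two conventions are needed for that walk. For the description of the bonds, the charges are IAO charges and the bond orders are of Wiberg's kind, in the IAO basis. For the energies, what follows is electronic energy at B3LYP-D3(BJ)/ma-def2-SVP (with p functions on hydrogen) in a conductor-like polarizable continuum model of acetonitrile wherever nothing else is named, with each barrier counted from the complex of the two partners; the geometries were optimised in that medium too.

On the question of an intermediate, the path runs in one stage. The walk can then go straight to the ascending side, where the things to look at are the distance from sulfur to C5 and the state of the bond to fluorine. The computed profile shows that at 27% of the stretch of the path in which the bonds change the electronic energy at B3LYP-D3(BJ)/ma-def2-SVP (with p functions on hydrogen) in a conductor-like polarizable continuum model of acetonitrile is 23.0 kcal/mol above the complex of the two partners, with S1-C5 at 2.78 Å (bond order 0.19), C5-F6 at 1.82 Å (0.49).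

The next thing to locate is the top of the profile. In the calculation, the transition state comes at 41% of the stretch of the path in which the bonds change. With respect to the bond changes themselves, judged by how far the bond changes have come, the transition state is central. The height of this point is a barrier of 25.4 kcal/mol in electronic energy above the complex of the two partners at B3LYP-D3(BJ)/ma-def2-SVP (with p functions on hydrogen) in a conductor-like polarizable continuum model of acetonitrile. A single-point energy on the same geometries yields a barrier of 31.7 kcal/mol in electronic energy above the complex of the two partners at ωB97M-V/def2-TZVP//B3LYP-D3(BJ)/ma-def2-SVP (with p functions on hydrogen) in a conductor-like polarizable continuum model of acetonitrile.

Beyond the saddle point the interest turns to the product side. What remains of the link between C5 and the departing fluorine, and how does the bond from sulfur stand there? On the descending side, at 77% of the stretch of the path in which the bonds change the electronic energy at B3LYP-D3(BJ)/ma-def2-SVP (with p functions on hydrogen) in a conductor-like polarizable continuum model of acetonitrile is 13.8 kcal/mol above the complex of the two partners, with S1-C5 at 2.28 Å (bond order 0.77), C5-F6 at 2.39 Å (0.06).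

One question is still open, that of the pace of the two bonds. It can be put precisely by asking where on the path each bond order lies midway between its starting and its final value. For the bond to fluorine, C5-F6 is half changed at 34% of the stretch of the path in which the bonds change. For the bond to sulfur, S1-C5 is half changed at 50% of that stretch. As for the sequence of the two events, along the path S1-C5 lags behind C5-F6.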